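`[N:9](=[CH:5]/[CH2-:2])/[N+:4](=[CH2:7])[CH3:8]`

Notes to self on a methyl shift. Bonds to make and break: C2-C8 forms, C8-N4 breaks. The whole thing, with labels, is `[N:9](=[CH:5]/[CH2-:2])/[N+:4](=[CH2:7])[CH3:8]>>[N:9](=[CH:5]/[CH2:2][CH3:8])/[N:4]=[CH2:7]`.

Reading the reactant `[N:9](=[CH:5]/[CH2-:2])/[N+:4](=[CH2:7])[CH3:8]` as drawn: N4 carries a formal positive charge and holds three things, the methylene C7 by a double bond, the methyl C8, and N9. N9 is double-bonded to C5, and C5 carries the terminal methylene C2, which has the formal negative charge. The chain from the methyl carbon to the carbanion runs C8, N4, N9, C5, C2. In the product `[N:9](=[CH:5]/[CH2:2][CH3:8])/[N:4]=[CH2:7]` the methyl group sits on C2, both formal charges are gone, and the chain is an ethyl group on C5 with N9 and N4 and the methylene C7 beyond. The drawing keeps the double bonds where they were, so for this pass I only track the two bonds that the drawing changes.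

Questions to carry along. How long is each of the two bonds at C8 while the methyl group is in transit, and how much bonding does each still hold? Where on the path does the transition state lie? Does one of the two bond changes run ahead of the other at the top? Does the path have any break in it? How high is the top?

Conventions, so I do not trip over them when rereading: by bond order is meant the Wiberg bond order in the IAO basis, by charge the IAO charge. Also, unless something else is named, an energy here is an electronic energy at B3LYP-D3(BJ)/def2-SVP in the gas phase, and a barrier is counted from the minimum at the reactant end of the path.

Start on the reactant side and look at C8, with an eye on its distance to N4 and to C2. In the calculation, at 23% of the stretch of the path in which the bonds change the electronic energy at B3LYP-D3(BJ)/def2-SVP in the gas phase is 29.8 kcal/mol above the minimum at the reactant end of the path, with C2-C8 at 2.62 Å (bond order 0.12), C8-N4 at 1.91 Å (0.68).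

Next stop is the region around the top of the profile, same two distances and same two bond orders at C8. There, at 51% of that stretch the energy is 39.8 kcal/mol, with C2-C8 at 2.39 Å (bond order 0.42), C8-N4 at 2.14 Å (0.38).

Where is the saddle point itself? On the computed path the transition state comes at 49% of the stretch of the path in which the bonds change, and judged by how far the bond changes have come, the transition state is central.

Which of the two bonds has come further there? According to the bond orders, C8-N4 is further along than C2-C8 at the transition state. The halfway marks of the two bonds are worth noting next to that: C8-N4 is half changed at 43% of the stretch of the path in which the bonds change, and C2-C8 is half changed at 57% of that stretch.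

Any break in the profile? As for its shape, the path has a single stage.

Finally the height. The path's own level yields a barrier in electronic energy above the minimum at the reactant end of the path at B3LYP-D3(BJ)/def2-SVP in the gas phase that comes to 39.8 kcal/mol. A single-point refinement on the same geometries gives a barrier in electronic energy above the minimum at the reactant end of the path at ωB97M-V/def2-TZVP//B3LYP-D3(BJ)/def2-SVP in the gas phase that comes to 43.6 kcal/mol.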